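`CC[C@@:6]1(c2ncco2)[CH2:7][C:1](=O)[O:3]1`

Start with what the drawing shows. C6 carries an ethyl group and an oxazole ring, and it is bonded to the ring oxygen O3 and to the methylene carbon C7. C1 is a carbonyl carbon joined to both C7 and O3, so the four atoms C6, C7, C1 and O3 make up a four-membered ring. The step as drawn is `CC[C@@:6]1(c2ncco2)[CH2:7][C:1](=O)[O:3]1>>CC[C:6](c1ncco1)=[CH2:7].O=[C:1]=[O:3]`.

The step drawn here, read from left to right, is a loss of carbon dioxide from a beta-lactone ([2+2] cycloreversion to an alkene).

Which bonds have to change? C7-C1 breaks and C6-O3 breaks. C7-C6 rises to a double bond, and O3-C1 rises to a double bond in the carbon dioxide.

What could be said from these structures alone? The forecaster pictured positive charge building at C6 in the transition state. The forecaster reasoned that the oxazole ring and the ethyl group should stabilise that charge. The forecaster expected this substituted ring carbon to bring the barrier down. For the overall energy, the forecaster reasoned that losing carbon dioxide and opening the ring would make the step strongly exothermic. It thought the alkene conjugated with the oxazole ring would add to that.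

How high is the climb, and how is that height defined? A figure means nothing until its convention is fixed: what follows is electronic energy at ωB97M-V/def2-TZVP on geometries from B3LYP-D3(BJ)/def2-SVP in the gas phase wherever nothing else is named, with each barrier counted from the reactant at its lowest located minimum. On that footing the calculation finds a barrier of 38.2 kcal/mol in electronic energy above the reactant at its lowest located minimum at ωB97M-V/def2-TZVP//B3LYP-D3(BJ)/def2-SVP in the gas phase.

The blind forecast of 32.0 kcal/mol for the barrier in electronic energy above the reactant at its lowest located minimum at ωB97M-V/def2-TZVP//B3LYP-D3(BJ)/def2-SVP in the gas phase came out 6.2 kcal/mol too low.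

Where else could the count start? The minimum at the reactant end of the path is a starting point of its own. That choice brings a barrier of 37.6 kcal/mol in electronic energy above the minimum at the reactant end of the path at ωB97M-V/def2-TZVP//B3LYP-D3(BJ)/def2-SVP in the gas phase.

A sceptic next asks what hangs on the method. The structures now stay fixed, and only the energy evaluation changes. The reference for this comparison is a barrier of 29.3 kcal/mol in electronic energy above the reactant at its lowest located minimum at B3LYP-D3(BJ)/def2-SVP in the gas phase.

Set against B3LYP-D3(BJ)/def2-SVP, B3LYP/6-31G(d)//B3LYP-D3(BJ)/def2-SVP moves the barrier, counted from the reactant at its lowest located minimum, by 0.1 kcal/mol, which counts as about the same, both in electronic energy in the gas phase.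

Next, set against B3LYP-D3(BJ)/def2-SVP, ωB97X-D/6-311+G(d,p)//B3LYP-D3(BJ)/def2-SVP raises the barrier, counted from the reactant at its lowest located minimum, by 6.2 kcal/mol, both in electronic energy in the gas phase.

The last of these comparisons is that set against B3LYP-D3(BJ)/def2-SVP, ωB97X-D/def2-SVP//B3LYP-D3(BJ)/def2-SVP raises the barrier, counted from the reactant at its lowest located minimum, by 9.3 kcal/mol, both in electronic energy in the gas phase.

What about the surroundings? Two continuum models are on hand for each of two solvents. Taking one solvent, going from the gas phase to a conductor-like polarizable continuum model of toluene at B3LYP-D3(BJ)/def2-SVP, in electronic energy, lowers the barrier, counted from the reactant at its lowest located minimum, by 2.6 kcal/mol, and going from the gas phase to the SMD (solvation model based on density) continuum model of toluene at B3LYP-D3(BJ)/def2-SVP, in electronic energy, lowers the barrier, counted from the reactant at its lowest located minimum, by 2.2 kcal/mol. Taking the other, going from the gas phase to a conductor-like polarizable continuum model of acetonitrile at B3LYP-D3(BJ)/def2-SVP, in electronic energy, lowers the barrier, counted from the reactant at its lowest located minimum, by 5.3 kcal/mol, and going from the gas phase to the SMD (solvation model based on density) continuum model of acetonitrile at B3LYP-D3(BJ)/def2-SVP, in electronic energy, lowers the barrier, counted from the reactant at its lowest located minimum, by 4.6 kcal/mol.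

Where does the step lead? One answer from the calculation is a -16.9 kcal/mol reaction energy in electronic energy between the minima at the two ends of the path at B3LYP-D3(BJ)/def2-SVP in the gas phase. Beside it stands a -13.4 kcal/mol reaction energy in electronic energy between the minima at the two ends of the path at ωB97M-V/def2-TZVP//B3LYP-D3(BJ)/def2-SVP in the gas phase. A further count gives a -9.9 kcal/mol reaction energy in electronic energy between the separate, relaxed molecules of the two sides at ωB97M-V/def2-TZVP//B3LYP-D3(BJ)/def2-SVP in the gas phase.

The blind forecast of -17.0 kcal/mol for the reaction energy in electronic energy between the separate, relaxed molecules of the two sides at ωB97M-V/def2-TZVP//B3LYP-D3(BJ)/def2-SVP in the gas phase came out 7.1 kcal/mol too low.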